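`N#C[C:1]1=[CH:8]CC[CH:9]=[CH:6]1.O=C[CH:3]=[CH2:2]`

Two new bonds have to be made here: C8-C3 forms and C9-C2 forms. Along with them, C8-C1 drops to a single bond, C6-C9 drops to a single bond, C3-C2 drops to a single bond, and C1-C6 rises to a double bond. No bond breaks outright.

The two starting materials are `N#C[C:1]1=[CH:8]CC[CH:9]=[CH:6]1`, a six-membered carbocycle with two conjugated double bonds and a cyano group on C1, and `O=C[CH:3]=[CH2:2]`, where the aldehyde group stands on C3 and C2 is the methylene end. C8 and C9 are the two ends of the conjugated unit in the ring. Joining them to C3 and C2 gives the bicyclic product `N#C[C:1]1=[CH:6][C@H:9]2CC[C@@H:8]1[C@H:3](C=O)[CH2:2]2`, with the aldehyde-bearing carbon C3 bonded to C8, the neighbour of the cyano-bearing C1.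

At the saddle point the reacting atoms form a ring of six atoms, and the arrangement found is exo, with the aldehyde partner s-cis. How high is the climb to that point, and how far does the answer depend on the level chosen for the energy? A word on conventions is needed here: unless something else is named, an energy here is an electronic energy at B3LYP-D3(BJ)/def2-SVP in the gas phase, and a barrier is counted from the separated molecules. The saddle point and the minima on both sides were optimised at that level, and every other level is a single-point energy on those same structures.

For the level of the geometries the calculation finds a barrier of 10.3 kcal/mol in electronic energy above the separated molecules at B3LYP-D3(BJ)/def2-SVP in the gas phase. The product side comes out with a reaction energy of -37.0 kcal/mol in electronic energy between the separate, relaxed molecules of the two sides at B3LYP-D3(BJ)/def2-SVP in the gas phase.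

What happens with the same basis set under the next level name? The result is a barrier of 21.0 kcal/mol in electronic energy above the separated molecules at B3LYP/def2-SVP//B3LYP-D3(BJ)/def2-SVP in the gas phase. Set against the starting value, in electronic energy in the gas phase, the change from B3LYP-D3(BJ)/def2-SVP to B3LYP/def2-SVP//B3LYP-D3(BJ)/def2-SVP raises the barrier, counted from the separated molecules, by 10.8 kcal/mol.

Next comes the other basis set, which yields a barrier of 10.0 kcal/mol in electronic energy above the separated molecules at B3LYP-D3(BJ)/6-31G(d)//B3LYP-D3(BJ)/def2-SVP in the gas phase. Here, in electronic energy in the gas phase, the change from B3LYP-D3(BJ)/def2-SVP to B3LYP-D3(BJ)/6-31G(d)//B3LYP-D3(BJ)/def2-SVP moves the barrier, counted from the separated molecules, by 0.3 kcal/mol, which counts as about the same.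

A further level is next in line, and it returns a barrier of 13.2 kcal/mol in electronic energy above the separated molecules at M06-2X/6-31G(d)//B3LYP-D3(BJ)/def2-SVP in the gas phase. For this one, in electronic energy in the gas phase, the change from B3LYP-D3(BJ)/def2-SVP to M06-2X/6-31G(d)//B3LYP-D3(BJ)/def2-SVP raises the barrier, counted from the separated molecules, by 3.0 kcal/mol.

Two levels remain. For the one, in electronic energy in the gas phase, the change from B3LYP-D3(BJ)/def2-SVP to ωB97X-D/6-311+G(d,p)//B3LYP-D3(BJ)/def2-SVP raises the barrier, counted from the separated molecules, by 7.4 kcal/mol. For the other, in electronic energy in the gas phase, the change from B3LYP-D3(BJ)/def2-SVP to ωB97X-D/def2-TZVP//B3LYP-D3(BJ)/def2-SVP raises the barrier, counted from the separated molecules, by 8.9 kcal/mol.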